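Notes to self, the step as drawn: `C[CH2:8][OH:7].C[C:3](CF)=[O:6]>>C[CH:8]=[O:7].C[C@H:3](CF)[OH:6]`. C8 carries a methyl group, H8 and O7, and O7 carries H7. C3 carries a methyl group and a fluoromethyl group and is double-bonded to O6. As drawn, from left to right, this step is an uncatalysed transfer of two hydrogens from an alcohol to a carbonyl group.

Reading the two sides against each other: H8-C8 breaks and H8-C3 forms, while O7-H7 breaks and H7-O6 forms. So two bonds form and two break. C8-O7 rises to a double bond and C3-O6 drops to a single bond. On the right, C3 holds four different groups: the methyl group, the fluoromethyl group, the former H8 and the oxygen O6 with the former H7 on it. C8 keeps its methyl group and one hydrogen.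

The saddle point and the minima on both sides were optimised at B3LYP-D3(BJ)/def2-SVP, and every other level here is a single point on those geometries. So the open questions are these: how high is the barrier for this transfer, what is the balance between the two sides, and how far do those numbers differ from level to level?

Unless something else is named, an energy here is an electronic energy at B3LYP-D3(BJ)/def2-SVP in the gas phase and a barrier is counted from the separated molecules. For the geometry's own level, the calculation gives a 19.6 kcal/mol barrier at B3LYP-D3(BJ)/def2-SVP in the gas phase, in electronic energy, above the separated molecules. The two sides of the equation stand at a -0.3 kcal/mol reaction energy at B3LYP-D3(BJ)/def2-SVP in the gas phase, in electronic energy, between the separate, relaxed molecules of the two sides.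

Next step: swap the functional and keep the basis set. That single point has a 17.5 kcal/mol barrier at PBE0-D3(BJ)/def2-SVP//B3LYP-D3(BJ)/def2-SVP in the gas phase, in electronic energy, above the separated molecules, alongside a -0.1 kcal/mol reaction energy at PBE0-D3(BJ)/def2-SVP//B3LYP-D3(BJ)/def2-SVP in the gas phase, in electronic energy, between the separate, relaxed molecules of the two sides. Against the geometry's own level, going from B3LYP-D3(BJ)/def2-SVP to PBE0-D3(BJ)/def2-SVP//B3LYP-D3(BJ)/def2-SVP, in electronic energy in the gas phase, lowers the barrier, counted from the separated molecules, by 2.1 kcal/mol.

Now keep that functional and swap the basis set. What comes out is a 21.9 kcal/mol barrier at PBE0-D3(BJ)/def2-TZVP//B3LYP-D3(BJ)/def2-SVP in the gas phase, in electronic energy, above the separated molecules, with a 0.1 kcal/mol reaction energy at PBE0-D3(BJ)/def2-TZVP//B3LYP-D3(BJ)/def2-SVP in the gas phase, in electronic energy, between the separate, relaxed molecules of the two sides for the two sides. Measured from the starting level again, going from B3LYP-D3(BJ)/def2-SVP to PBE0-D3(BJ)/def2-TZVP//B3LYP-D3(BJ)/def2-SVP, in electronic energy in the gas phase, raises the barrier, counted from the separated molecules, by 2.3 kcal/mol.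

Last one: a third functional on that same basis set. Here the saddle point stands at a 28.7 kcal/mol barrier at ωB97M-V/def2-TZVP//B3LYP-D3(BJ)/def2-SVP in the gas phase, in electronic energy, above the separated molecules, and the two sides come to a -0.5 kcal/mol reaction energy at ωB97M-V/def2-TZVP//B3LYP-D3(BJ)/def2-SVP in the gas phase, in electronic energy, between the separate, relaxed molecules of the two sides. Once more from the starting level, going from B3LYP-D3(BJ)/def2-SVP to ωB97M-V/def2-TZVP//B3LYP-D3(BJ)/def2-SVP, in electronic energy in the gas phase, raises the barrier, counted from the separated molecules, by 9.1 kcal/mol.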